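What sits on the reacting atoms and next to them can be read off the drawing: `CO[C:1](=O)[C@@:4]1(C)[CH:3]=[CH:2][C:6](c2ccc(Cl)cc2)=[CH:7]1>>CO[C:1](=O)[C@@H:3]1[C:4](C)=[CH:7][C:6](c2ccc(Cl)cc2)=[CH:2]1`.

What are the two molecules? The reactant is `CO[C:1](=O)[C@@:4]1(C)[CH:3]=[CH:2][C:6](c2ccc(Cl)cc2)=[CH:7]1` and the product is `CO[C:1](=O)[C@H:3]1[CH:2]=[C:6](c2ccc(Cl)cc2)[CH:7]=[C:4]1C`. Each is built on a five-membered ring of carbon atoms with two ring double bonds. Each carries the same three substituents: a methyl ester, a methyl group and a chlorophenyl group whose chlorine stands para to the bond that joins it to the ring. The carbonyl carbon of the ester group is C1.

Where do these groups stand in the reactant? C4 is the one saturated ring carbon. It has four carbon neighbours and no hydrogen: C1 of the ester group, the methyl carbon, and the ring atoms C3 and C7. C3 and C7 each carry one hydrogen, and so does C2. The ring double bonds are C3-C2 and C6-C7, with a single bond C2-C6 between them. C6 bears the chlorophenyl group, and C4 is a stereocentre.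

The step drawn here, read from left to right, is a [1,5]-sigmatropic shift of an acyl group around a cyclopentadiene ring.

Which bonds form and which break? C1-C4 breaks and C1-C3 forms. The ester group thus moves from C4 to its ring neighbour C3, and C1 keeps both of its oxygen atoms. The methyl group remains on C4, and the methoxy group remains on C1.

What happens to the bonds of the ring? C3-C2 drops to a single bond, and C4-C7 rises to a double bond. C6-C7 drops to a single bond, and C2-C6 rises to a double bond. The ring therefore again holds two double bonds, now linked by the single bond C6-C7.

What do the reacting atoms bear in the product? C3 is now the saturated ring carbon and the stereocentre. It carries its hydrogen and the ester group, and its ring neighbours are C2 and C4. C4 is now a doubly bonded ring carbon that carries the methyl group. C6 still bears the chlorophenyl group, and C2 and C7 each still carry their hydrogen. No hydrogen changes its carbon in this step.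

How far a bond has come means the share that it has made of its change in Wiberg bond order between the path's two ends; energies are electronic, at B3LYP-D3(BJ)/def2-SVP, in the gas phase, counted from the minimum at the reactant end of the path. The step has a barrier of 28.3 kcal/mol and a reaction energy of -3.7 kcal/mol. The saddle point in numbers: C1-C3 1.90 Å (bond order 0.42) and C1-C4 1.91 Å (bond order 0.42). 49%: so far, on the mean, the two forming and breaking bonds have come at the saddle point; over 184 steps of the class, computed alike, the median is 49%, and the middle eight tenths run from 48% to 52%: this step lies at that median. Of these steps the half with a reaction energy of -2.7 kcal/mol or under has its saddle points at a median of 49%, the other half at 50%: within a point of each other: in this class the two halves do not part; this step is of the half with the lower reaction energies. Three classes, computed alike and ordered by their median reaction energies, each with that median and, behind it, the median of how far the bonds have come at its saddle points: 179 steps of the kind an epoxidation of an alkene by a peracid (the Prilezhaev reaction): -53.6 kcal/mol, 27%; 97 steps of the kind a [2,3]-sigmatropic rearrangement of an allylic sulfoxide or selenoxide (the Mislow-Evans type): -10.3 kcal/mol, 45%; this step's own class, 184 steps: -2.7 kcal/mol, 49%. Eight of ten or more of the steps of this step's class keep within 3 points of its median; allow for as much on a next step of the class. At the more reliable ωB97M-V/def2-TZVP the median reaction energy for the [2,3]-sigmatropic rearrangement of an allylic sulfoxide or selenoxide would be about -1 kcal/mol in place of -10.3 kcal/mol. By experiment, the equilibrium between an allylic sulfoxide and its sulfenate usually lies on the side of the sulfoxide.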